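Let us begin at the reactant end of the path, with the reaction as drawn on the board: `C/[CH:1]=[N+:5](/N)[CH2-:2].C[CH3:7]>>C[CH2:1][N:5](N)[CH2:2][CH2:7]C`. We take the left side apart, one partner at a time. The first partner is `C/[CH:1]=[N+:5](/N)[CH2-:2]`. C1 carries a methyl group and one hydrogen, and it is joined by a double bond to N5. N5 carries the formal positive charge and an amino group, and its third neighbour is C2, a methylene end that carries the formal negative charge. The second partner is `C[CH3:7]`, ethane, and in it we mark C7 and the hydrogen H7 on it. At this end of the path C2 and C7 stand in separate molecules, and H7 belongs to C7.

Now the right side, `C[CH2:1][N:5](N)[CH2:2][CH2:7]C`. N5 is neutral here, with three neighbours: C1, now part of an ethyl arm, C2, now part of a propyl arm, and the amino group. C1 holds the former H7, and C2 is bonded to C7. Reading the two sides against each other, we get our list of changes: C2-C7 forms, C1-H7 forms, C7-H7 breaks, and C1-N5 drops to a single bond. That makes two bonds formed and one broken, and the reacting atoms C1, N5, C2, C7 and H7 make up a ring of five atoms at the transition state.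

The drawing leaves open how the path runs. How many stages does it have? The path has a single stage.

We put our conventions next to the drawing. What follows is electronic energy at B3LYP-D3(BJ)/def2-SVP in the gas phase wherever nothing else is named, with each barrier counted from the complex of the two partners. Alongside that, the bond orders are of Wiberg's kind, in the IAO basis and the charges are IAO charges.

Where does the transition state lie? The transition state lies at 33% of the stretch of the path in which the bonds change. There we look at C2 and C7, and at H7 with its two carbons: at 33% of the stretch of the path in which the bonds change the electronic energy at B3LYP-D3(BJ)/def2-SVP in the gas phase is 40.1 kcal/mol above the complex of the two partners, with C2-C7 at 2.63 Å (bond order 0.36), C1-H7 at 1.31 Å (0.56), C7-H7 at 1.51 Å (0.40). How high is this saddle point? The climb comes out as a barrier of 40.1 kcal/mol in electronic energy above the complex of the two partners at B3LYP-D3(BJ)/def2-SVP in the gas phase. Beside it, the calculation places a barrier of 42.5 kcal/mol in electronic energy above the complex of the two partners at ωB97M-V/def2-TZVP//B3LYP-D3(BJ)/def2-SVP in the gas phase. Which of the two new bonds, C2-C7 or C1-H7, has come further at the transition state? At the transition state, C1-H7 is further along than C2-C7. And where does that leave the transition state as a whole? Judged by how far the bond changes have come, the transition state is central.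

We walk on to the close of the stretch in which the bonds change. Our eyes stay on C2 and C7 and on H7: at 100% of the stretch of the path in which the bonds change the electronic energy at B3LYP-D3(BJ)/def2-SVP in the gas phase is 4.3 kcal/mol below the complex of the two partners, with C2-C7 at 2.04 Å (bond order 0.86), C1-H7 at 1.10 Å (0.93), C7-H7 at 2.28 Å (0.01). At 100% of that stretch the path is not yet at its end: the energy there lies 34.8 kcal/mol above the minimum at the product end of the path. The calculation gives a reaction energy in electronic energy between the minima at the two ends of the path at B3LYP-D3(BJ)/def2-SVP in the gas phase that comes to -39.1 kcal/mol.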